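`O=C1CC[N+:7](=[CH2:9])[N-:1]1.Fc1c(F)c(F)c([C:8]#[CH:2])c(F)c1F>>O=C1CC[N:7]2[CH2:9][C:8](c3c(F)c(F)c(F)c(F)c3F)=[CH:2][N:1]12`

`O=C1CC[N+:7](=[CH2:9])[N-:1]1.Brc1ccc([C:8]#[CH:2])cc1>>O=C1CC[N:7]2[CH2:9][C:8](c3ccc(Br)cc3)=[CH:2][N:1]12`

The two reactions drawn here belong to one class: read from left to right, each is a 1,3-dipolar cycloaddition of an azomethine imine to an alkyne.

What stays the same in the pentafluorophenyl member and the 4-bromophenyl member is the azomethine imine, the one molecule that both reactions share. It is a five-membered ring of two adjacent nitrogen atoms, two methylene groups and one carbonyl carbon. The ring nitrogen N7 carries a positive formal charge and is double-bonded to an exocyclic methylene carbon, C9; N1, the negatively charged nitrogen, lies between N7 and the carbonyl carbon. The partner in each member is a terminal alkyne, with C2 bearing hydrogen and C8 bearing an aryl ring. The drawn change is common to the two members. C9-C8 forms at one end of the azomethine imine and N1-C2 forms at the other. C9-N7 drops to a single bond, C8-C2 drops to a double bond, and the formal charges on N7 and N1 disappear. The one group that is changed is the aryl ring on C8: pentafluorophenyl, with fluorine on all five free ring positions, in one member, and 4-bromophenyl, with bromine opposite the point of attachment, in the other. This group sits directly on a reacting atom, one at which a new bond forms. Each product is a bicycle of two five-membered rings that share the nitrogen-nitrogen bond, one ring holding the carbonyl group and the other a carbon-carbon double bond that carries the aryl group.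

The numbers compared are barriers at B3LYP-D3(BJ)/def2-SVP in the gas phase; one set of geometries, from B3LYP-D3(BJ)/def2-SVP, serves both kinds of energy, and the harmonic frequencies come from there too; gaps of 1.0 kcal/mol or less are left uncalled; both members' barriers are counted from the separated molecules; for the free energies every molecule counts as an ideal gas at 1 atm and 298.15 K; from two separated molecules a barrier in free energy also counts the free motion that is lost when the two move as one at the saddle point, which the electronic energy leaves out. The barriers in electronic energy are 3.2 kcal/mol for the pentafluorophenyl member and 6.7 kcal/mol for the 4-bromophenyl member: the two lie 3.5 kcal/mol apart, and the pentafluorophenyl member has the lower barrier. In free energy one finds a barrier of 17.0 kcal/mol for the pentafluorophenyl member and of 19.4 kcal/mol for the 4-bromophenyl member: the pentafluorophenyl member has the lower barrier, by 2.4 kcal/mol. With the change of the kind of energy the pentafluorophenyl member's barrier moves by +13.8 kcal/mol and the 4-bromophenyl member's by +12.7 kcal/mol: the gap (the 4-bromophenyl member's barrier less the pentafluorophenyl member's) goes from +3.5 kcal/mol to +2.4 kcal/mol and so moves by 1.1 kcal/mol. For the 147 pairs counted in this class, which 168 reactions make up, the median size of a barrier's move is 13.7 kcal/mol, that of a gap's move 0.6 kcal/mol; 1.0 kcal/mol or less is the move of eight gaps in ten; of the 103 pairs with a called gap in electronic energy the order is the same in free energy for 92, the other way round for none and too close to call for 11; this pair is among those counted. If a further pair of this class is in question, the gap in free energy is estimated as the gap in electronic energy, plus or minus 1.0 kcal/mol in eight cases of ten; a barrier by itself moves by 13.7 kcal/mol in the median, at least twice as far as a gap (0.6 kcal/mol); what is counted is what the change of the kind of energy does to a pair's gap, not the error of the harmonic treatment. This pair's gap moves by 1.1 kcal/mol, beyond the allowance of 1.0 kcal/mol; and the order stands: the lower barrier is the pentafluorophenyl member's in electronic energy and in free energy.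

How often such an estimate holds was counted on some computed cases of the class; for further cases it may hold less often.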